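`C=[CH:8][CH2:4][C:3](=[O:1])[N:7](C)C`

Let us start with what you can read straight off the drawing. The reactant has a carbonyl carbon, C3, with O1 double-bonded to it and the dimethylamino nitrogen N7 attached to it: C3 is the carbon of a dimethylamide group. Next to C3 sits a methylene carbon, C4. C4 is joined to C8, the inner carbon of a terminal vinyl group. Here is the step as drawn: `C=[CH:8][CH2:4][C:3](=[O:1])[N:7](C)C>>[O:1]=[C:3]=[CH2:4].C=[CH:8][N:7](C)C`.

What has to happen? Compare the two sides. N7-C8 forms, and the nitrogen ends up on C8. C4-C8 breaks and N7-C3 breaks, two bonds lost for one gained. C4-C3 rises to a double bond, and O1, C3 and C4 leave as ketene. C8 keeps its vinyl partner and now carries the dimethylamino group, and that second product is an enamine. At the transition state four of the five labelled atoms, N7, C3, C4 and C8, form a ring, and the bond C3-O1, drawn double on both sides though its computed order changes, lies outside it.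

What would you guess from this alone? Here is how a forecaster reasoned from the structures and nothing else. The forecaster thought that a four-centre shift of this kind would be geometrically and orbitally awkward. It reasoned that the amide bond would be strong, stabilised by conjugation of the nitrogen lone pair with the carbonyl. It expected both products to lie above the reactant, and it concluded that the step would run uphill. From that uphill balance the transition state should lie late. The forecaster pictured an uneven motion. N7-C3 should lengthen first, once the carbonyl oxygen could take up the developing double-bond character. It thought that C4-C8 would then break and that N7-C8 would close. That sequence would give one transition state on a path of two distinct phases. The forecaster concluded that the awkward ring, the lost conjugation and the uphill balance would all add to the barrier.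

Now to the calculation, and two conventions come in here. Barriers are counted from the minimum at the reactant end of the path; unless something else is named they are given in electronic energy, in the gas phase, at B3LYP-D3(BJ)/def2-SVP. By bond order is meant the Wiberg bond order in the IAO basis.

Which atoms do you watch on the climb? Watch N7 between its two partners, C3 and C8, and watch C4-C8. 26% into the stretch of the path in which the bonds change, the electronic energy at B3LYP-D3(BJ)/def2-SVP in the gas phase stands at 60.4 kcal/mol above the minimum at the reactant end of the path; N7-C8 is 1.96 Å long (bond order 0.24), C4-C8 is 1.71 Å long (0.90), N7-C3 is 1.49 Å long (0.90).

And where is the top of the climb? The transition state comes at 42% of the stretch of the path in which the bonds change. Up there the calculation finds a barrier of 86.6 kcal/mol in electronic energy above the minimum at the reactant end of the path at B3LYP-D3(BJ)/def2-SVP in the gas phase. Beside it stands a barrier of 87.3 kcal/mol in electronic energy above the minimum at the reactant end of the path at ωB97M-V/def2-TZVP//B3LYP-D3(BJ)/def2-SVP in the gas phase.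

On the height of this climb, the blind forecast of 58.0 kcal/mol for the barrier in electronic energy above the minimum at the reactant end of the path at B3LYP-D3(BJ)/def2-SVP in the gas phase lies 28.6 kcal/mol under the calculated value. As to where the saddle point sits, the blind forecast that the transition state would be late does not hold: judged by how far the bond changes have come, the transition state is central.

How do the three bonds keep time with one another? Take the bond that forms and the carbon-carbon bond that breaks. N7-C8 reaches half of its change at 39% of the stretch of the path in which the bonds change, and C4-C8 reaches half of its change at 41% of that stretch. Along the path N7-C8 and C4-C8 change together. Now the third bond, the one from nitrogen to the carbonyl carbon. N7-C3 reaches half of its change at 57% of the stretch of the path in which the bonds change. Concerning the sequence, the blind forecast that N7-C3 would change before N7-C8 along the path has the numbers leaning against it: they put N7-C8 ahead, though not by enough on every measure for a firm call. The forecast that the path would run in two stages does not hold: the path has a single stage.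

Walk on past the saddle point. Look once more at the same three bonds, and see what remains of the link between N7 and C3. 99% into the stretch of the path in which the bonds change, the electronic energy at B3LYP-D3(BJ)/def2-SVP in the gas phase stands at 40.8 kcal/mol above the minimum at the reactant end of the path; N7-C8 is 1.40 Å long (bond order 1.09), C4-C8 is 3.03 Å long (0.00), N7-C3 is 2.32 Å long (0.14). Note that the point at 99% of that stretch is not the path's end: its energy stands 8.7 kcal/mol above the minimum at the product end of the path. The calculation gives a 32.1 kcal/mol reaction energy in electronic energy between the minima at the two ends of the path at B3LYP-D3(BJ)/def2-SVP in the gas phase.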